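Start with what sits where. The three-nitrogen chain `C/[N:1]=[N+:9](\C)[N-:5]C(=O)C(F)(F)F` has a methyl group on N1, a methyl group on the positively charged N9, and a trifluoroacetyl group on the negatively charged N5. The alkyne `COC[C:4]#[CH:6]` has a methoxymethyl group on C4 and a plain hydrogen on C6. The product `COC[C:4]1=[CH:6][N:5](C(=O)C(F)(F)F)[N:9](C)[N:1]1C` is a five-membered ring of C4, C6, N5, N9 and N1. Two bonds form: N1-C4 and N5-C6. So the carbon with the methoxymethyl group lands on N1, and the carbon with the hydrogen lands on N5, the nitrogen with the trifluoroacetyl group. N1-N9, drawn double, drops to a single bond, and C4-C6, drawn triple, stands as a double bond in the ring. As drawn, from left to right, this step is a 1,3-dipolar cycloaddition of an azimine to an alkyne.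

The saddle point and the minima on both sides were optimised at B3LYP-D3(BJ)/def2-SVP, and at the saddle point the reacting atoms form a ring of five atoms. Every other level here is a single point on those same structures. Two questions are open for anyone planning around this step. How high is the barrier at the level of the geometry, and how far does the number differ at the other levels?

Barriers are counted from the separated molecules; unless something else is named they are given in electronic energy, in the gas phase, at B3LYP-D3(BJ)/def2-SVP. The geometry's own level comes first, with a barrier in electronic energy above the separated molecules at B3LYP-D3(BJ)/def2-SVP in the gas phase that comes to 4.3 kcal/mol. Next comes a barrier in electronic energy above the separated molecules at B3LYP/def2-SVP//B3LYP-D3(BJ)/def2-SVP in the gas phase that comes to 13.9 kcal/mol. The third level, with its own functional and basis set, has a barrier in electronic energy above the separated molecules at ωB97X-D/def2-TZVP//B3LYP-D3(BJ)/def2-SVP in the gas phase that comes to 13.6 kcal/mol.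

The same three levels also price the overall change from the two molecules to the ring. The geometry's own level has a reaction energy in electronic energy between the separate, relaxed molecules of the two sides at B3LYP-D3(BJ)/def2-SVP in the gas phase that comes to -68.1 kcal/mol. Next stands a reaction energy in electronic energy between the separate, relaxed molecules of the two sides at B3LYP/def2-SVP//B3LYP-D3(BJ)/def2-SVP in the gas phase that comes to -59.3 kcal/mol. The third entry is a reaction energy in electronic energy between the separate, relaxed molecules of the two sides at ωB97X-D/def2-TZVP//B3LYP-D3(BJ)/def2-SVP in the gas phase that comes to -63.1 kcal/mol.

Now the differences against the geometry's own level, in the same order. First the dispersion term: at B3LYP-D3(BJ)/def2-SVP, in electronic energy, the D3(BJ) dispersion term lowers the barrier, counted from the separated molecules, by 9.6 kcal/mol. Then the third level: in electronic energy in the gas phase, the change from B3LYP-D3(BJ)/def2-SVP to ωB97X-D/def2-TZVP//B3LYP-D3(BJ)/def2-SVP raises the barrier, counted from the separated molecules, by 9.3 kcal/mol.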